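Student: When the diazo compound meets this alkyne, which way round does the new ring close, and how high is each barrier?

Tutor: Start with the two molecules as drawn. In `COC(=O)[CH:5]=[N+:1]=[N-:6]` the carbon C5 carries the ester group and one hydrogen. It is bonded to N1, which is bonded to the terminal N6. N1 bears the formal plus charge and N6 the formal minus charge. The two ends of that chain are C5 and N6, and those are the atoms that react. In `Fc1ccc(C[C:4]#[CH:7])cc1` the triple bond joins C4 and C7. C4 carries the fluorobenzyl group, while C7 carries a hydrogen. The two alkyne carbons differ, and the fork lies there.

One way round gives `COC(=O)[CH:5]=[N+:1]=[N-:6].Fc1ccc(C[C:4]#[CH:7])cc1>>COC(=O)[C@H:5]1[N:1]=[N:6][CH:7]=[C:4]1Cc1ccc(F)cc1`. This is the path called substituted carbon at carbon: C5-C4 forms and N6-C7 forms, and C4, with its fluorobenzyl group, ends up bonded to C5. The other way round gives `COC(=O)[CH:5]=[N+:1]=[N-:6].Fc1ccc(C[C:4]#[CH:7])cc1>>COC(=O)[C@H:5]1[N:1]=[N:6][C:4](Cc2ccc(F)cc2)=[CH:7]1`. This is the path called substituted carbon at nitrogen: C5-C7 forms and N6-C4 forms, and C4 ends up bonded to N6. Both products are rings of five atoms, built from C5, N1, N6, C4 and C7, and in both C5-N1 drops to a single bond and C4-C7 drops to a double bond.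

What might one foresee from the structures alone? The forecaster reasoned that the ester group would pull electron density out of the dipole, and, mistakenly, that C5 would become its electrophilic end with N6 as the nucleophilic end, whereas in a diazo compound the nucleophilic end is the carbon. It thought that the benzyl group would act as a weak donor, and that the bare C7 would be the richer and more accessible end of the alkyne. From that mistaken view of the dipole, the forecaster argued that C5 meeting C7 and N6 meeting C4 would suit the polarity of both partners. It reasoned that this arrangement would also keep the benzyl group away from the ester group, while the rival path would set the two groups side by side. The forecaster expected that the substituted carbon at nitrogen path would have the lower barrier. It guessed a figure for the gap between the two barriers.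

Energies are given in electronic energy at ωB97M-V/def2-TZVP//B3LYP-D3(BJ)/def2-SVP in the gas phase and a barrier is counted from the separated molecules, unless something else is named. Turning to the two barriers, the blind forecast that the substituted carbon at nitrogen path would have the lower barrier does not hold: the barrier in electronic energy above the separated molecules at ωB97M-V/def2-TZVP//B3LYP-D3(BJ)/def2-SVP in the gas phase on the substituted carbon at nitrogen path, 18.9 kcal/mol, is higher than that on the substituted carbon at carbon path, 17.3 kcal/mol. The blind forecast of 2.5 kcal/mol for the gap by which the substituted carbon at nitrogen path would lie below the other, both barriers taken in electronic energy above the separated molecules at ωB97M-V/def2-TZVP//B3LYP-D3(BJ)/def2-SVP in the gas phase, came out 4.1 kcal/mol too large.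

The substituted carbon at carbon path is favoured over the substituted carbon at nitrogen path, of the paths computed, and the barrier in electronic energy above the separated molecules at ωB97M-V/def2-TZVP//B3LYP-D3(BJ)/def2-SVP in the gas phase of the substituted carbon at carbon path lies 1.6 kcal/mol below that of the substituted carbon at nitrogen path.

Now follow each path to its transition state. In both, the reacting atoms form a ring of five atoms, and both are s-trans at the ester group. Bond orders are Wiberg bond orders in the IAO basis, at B3LYP-D3(BJ)/def2-SVP. Take the substituted carbon at carbon path. C5-C4 has made 30% of its change in bond order at the transition state of the substituted carbon at carbon path, and N6-C7 has made 29% of its change in bond order. C5-C4 and N6-C7 are about equally far along at the transition state of the substituted carbon at carbon path, and the structure has a synchronicity of 0.97 at the transition state of the substituted carbon at carbon path.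

Now the substituted carbon at nitrogen path, with its bonds C5-C7 and N6-C4. C5-C7 has made 32% of its change in bond order at the transition state of the substituted carbon at nitrogen path, and N6-C4 has made 27% of its change in bond order. This saddle point has a synchronicity of 0.91 at the transition state of the substituted carbon at nitrogen path.

Set side by side, the mean share of their change in bond order that the two forming bonds have made at the transition state of the substituted carbon at nitrogen path, 29%, and that at the transition state of the substituted carbon at carbon path, 29%, are about the same. For the balance between the two forming bonds, the synchronicity at the transition state of the substituted carbon at carbon path, 0.97, is larger than that at the transition state of the substituted carbon at nitrogen path, 0.91. The transition state is early in both paths.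

What of the two products? The reaction energy in electronic energy between the separate, relaxed molecules of the two sides at ωB97M-V/def2-TZVP//B3LYP-D3(BJ)/def2-SVP in the gas phase on the substituted carbon at nitrogen path, -49.5 kcal/mol, and that on the substituted carbon at carbon path, -50.4 kcal/mol, are about the same.

A second pair of barriers stands beside these: the barrier in electronic energy above the separated molecules at B3LYP-D3(BJ)/def2-SVP in the gas phase on the substituted carbon at carbon path, 11.9 kcal/mol, is lower than that on the substituted carbon at nitrogen path, 14.3 kcal/mol.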